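Start with what you can read off the structures as drawn, and ask which groups sit on or next to the reacting atoms: `Clc1cccc([N:4]=[N+:8]=[N-:3])c1.C[C:7]1=[CH:6]C1>>C[C@@:7]12C[C@@H:6]1[N:4](c1cccc(Cl)c1)[N:8]=[N:3]2`. The step drawn here, read from left to right, is a 1,3-dipolar cycloaddition of an azide to an alkene. What is the azide here? It is a chain of three nitrogens, N4, N8 and N3, and N4 is bonded to a phenyl ring that carries a chlorine meta to that nitrogen. N8 bears the formal positive charge, and N3, at the free end of the chain, bears the formal negative charge. And the alkene? It is methylcyclopropene, a three-membered ring of C6, C7 and one methylene carbon, with the double bond between C6 and C7. C7 carries the methyl group and C6 carries one hydrogen, so you can tell the two alkene carbons apart at a glance. Now, which atoms meet? The aryl-bearing end of the azide, N4, bonds to C6, the carbon with the hydrogen. The free end, N3, bonds to C7, the carbon with the methyl group. Two bonds form, then: N4-C6 and N3-C7. What becomes of the bonds already there? N4-N8 drops to a single bond, and C6-C7 drops to a single bond. The formal charges on N8 and N3 are gone from the drawn product. What is new in that product? It has a five-membered ring, closed through N4-C6 and N3-C7, which shares C6-C7 with the three-membered ring and holds a double bond between N8 and N3, while N4 keeps its aryl group, C6 its hydrogen and C7 its methyl group. Both barriers count from the separated molecules, at B3LYP-D3(BJ)/def2-SVP, with geometries and harmonic frequencies of that level, as ideal gases at 298.15 K and 1 atm each; in this class two molecules meet at the saddle point. Added here are the changes in zero-point energy and thermal enthalpy and the entropy term, which is minus the temperature times the change in entropy. The barrier goes from 10.0 kcal/mol in electronic energy to 22.8 kcal/mol in free energy: by +12.8 kcal/mol. By itself the entropy term is +12.4 kcal/mol: two molecules that moved freely are one unit at the saddle point, and that motion is now vibration. Over 470 counted reactions of the class: a median of +13.9 kcal/mol, +12.9 kcal/mol to +15.1 kcal/mol for four in five; here it lies under that range. For a further reaction of the class: its electronic barrier plus 13.9 kcal/mol, margin 1.2 kcal/mol: enough in at least four of five counted reactions. This reaction's own sum, 23.9 kcal/mol, misses the computed 22.8 kcal/mol by 1.1 kcal/mol: inside the margin; the margin is the longer of that range's two sides from the median, so a reaction beyond the end nearer the median can still lie inside it.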